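Consider the step as drawn, `O=C1CC[N+:4](=[CH2:3])[N-:6]1.CC(C)[C:1]#[C:8]C>>CC(C)[C:1]1=[C:8](C)[CH2:3][N:4]2CCC(=O)[N:6]21`. In the ring molecule, C3 is a methylene end, doubly bonded to the positively charged N4. N4 belongs to a five-membered ring, and its ring neighbour N6 carries the negative charge and is bonded to the carbonyl carbon. In the alkyne, the triple bond C8-C1 bears a methyl group on C8 and an isopropyl group on C1. Reading across to the right-hand side, C3-C8 forms and N6-C1 forms. A new five-membered ring closes, and it shares N4 and N6 with the ring already present. C3-N4 drops to a single bond, C8-C1 is drawn double in the product, and both formal charges are gone.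

The step drawn here, read from left to right, is a 1,3-dipolar cycloaddition of an azomethine imine to an alkyne.

The saddle point and the minima on both sides were optimised at B3LYP-D3(BJ)/def2-SVP, and every other level in this discussion is a single point on those geometries. What does each of the three other levels do to the barrier of this step? How high is the barrier at each of them, and what separates the two sides of the reaction? The discussion covers this one saddle point and these levels alone, and it names no level as right.

The setting, unless another is named: electronic energy, B3LYP-D3(BJ)/def2-SVP, the gas phase, with a barrier measured from the separated molecules.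

Taking the single points in turn, in electronic energy in the gas phase, the change from B3LYP-D3(BJ)/def2-SVP to M06-2X/6-31G(d)//B3LYP-D3(BJ)/def2-SVP raises the barrier, counted from the separated molecules, by 2.0 kcal/mol. On the same structures, in electronic energy in the gas phase, the change from B3LYP-D3(BJ)/def2-SVP to ωB97M-V/def2-TZVP//B3LYP-D3(BJ)/def2-SVP raises the barrier, counted from the separated molecules, by 5.0 kcal/mol. For the remaining single point, in electronic energy in the gas phase, the change from B3LYP-D3(BJ)/def2-SVP to ωB97X-D/6-311+G(d,p)//B3LYP-D3(BJ)/def2-SVP raises the barrier, counted from the separated molecules, by 4.9 kcal/mol.

What, then, are the barriers themselves? The calculation assigns the step a 5.2 kcal/mol barrier at B3LYP-D3(BJ)/def2-SVP in the gas phase, in electronic energy, above the separated molecules. The single points then return a 7.2 kcal/mol barrier at M06-2X/6-31G(d)//B3LYP-D3(BJ)/def2-SVP in the gas phase, in electronic energy, above the separated molecules. Next comes a 10.2 kcal/mol barrier at ωB97M-V/def2-TZVP//B3LYP-D3(BJ)/def2-SVP in the gas phase, in electronic energy, above the separated molecules. The series closes with a 10.1 kcal/mol barrier at ωB97X-D/6-311+G(d,p)//B3LYP-D3(BJ)/def2-SVP in the gas phase, in electronic energy, above the separated molecules.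

There remain the two ends of the step, the separated molecules on the left and the bicyclic product on the right. For these the optimised structures yield a reaction energy of -61.0 kcal/mol at B3LYP-D3(BJ)/def2-SVP in the gas phase, in electronic energy, between the separate, relaxed molecules of the two sides. The first single point returns a reaction energy of -62.2 kcal/mol at M06-2X/6-31G(d)//B3LYP-D3(BJ)/def2-SVP in the gas phase, in electronic energy, between the separate, relaxed molecules of the two sides. Next stands a reaction energy of -58.4 kcal/mol at ωB97M-V/def2-TZVP//B3LYP-D3(BJ)/def2-SVP in the gas phase, in electronic energy, between the separate, relaxed molecules of the two sides. The remaining single point yields a reaction energy of -59.6 kcal/mol at ωB97X-D/6-311+G(d,p)//B3LYP-D3(BJ)/def2-SVP in the gas phase, in electronic energy, between the separate, relaxed molecules of the two sides.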